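The forecaster thought first of a shift within a four-membered array: a nitrogen that would slide from one end of a three-carbon unit to the other. Look at what is drawn. The reactant is `C[N:2](O)[C:3](=[O:7])[CH:6]=[CH2:9]` and the product is `C[N:2](O)[CH2:9][CH:6]=[C:3]=[O:7]`. N2 carries a methyl group and a hydroxyl group on both sides of the arrow. N2-C3 breaks and N2-C9 forms. No hydrogen moves.

How did the reasoning go from there? The forecaster argued that the migrating nitrogen would have to keep partial overlap with both carbons at once. It reasoned that the lone pair on nitrogen could help the new bond toward the terminal alkene carbon. The forecaster judged that the bond to be given up should be a strong one, an amide linkage whose stabilisation would be lost on the way. The forecaster pictured the ketene product as much less stable than the conjugated amide, and it reasoned that the step should therefore cost energy overall. From such a costly step the forecaster inferred that the transition state should come late, with the old bond expected to be substantially stretched and the new one expected to be comparably long. The barrier was expected to be that of a forbidden-type four-centre shift.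

Now you can turn to the optimised saddle point, where the reacting atoms N2, C3, C6 and C9 form a ring of four atoms. What does the new bond look like there? The calculation finds N2-C9 at 2.00 Å at the transition state, against N2-C9 at 1.46 Å at the product end of the path. On this distance, the blind forecast of 2.05 Å for N2-C9 at the transition state is 0.05 Å longer than the calculated value and counts as a hit.

And the old bond? It starts with N2-C3 at 1.36 Å at the reactant end of the path, and the saddle point has N2-C3 at 1.55 Å at the transition state. The forecast of 2.00 Å for N2-C3 is 0.45 Å longer than the calculated value.

Which motion carries the molecule over the top? The vibrational analysis shows a single imaginary frequency of 602i cm-1, and in it N2-C9 makes up 96% of the stretching of the two forming and breaking bonds in the imaginary mode.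

Lengths are one measure, and you may also ask how the bonding itself is shared out. A word on terms: by bond order is meant the Wiberg bond order in the IAO basis, by charge the IAO charge, at B3LYP-D3(BJ)/def2-SVP. The two bonds to nitrogen show a bond order of 0.49 for N2-C9 at the transition state and a bond order of 0.81 for N2-C3. Along the carbon chain the computed values are a bond order of 1.33 for C6-C9 and a bond order of 1.34 for C3-C6. How far along the path does that place the saddle point? Here on average the two forming and breaking bonds stand at 41% of their change in bond order. As to its position, the blind forecast that the transition state would be late does not hold: this is a central transition state.

Only the energies remain. The convention is this: barriers are counted from the minimum at the reactant end of the path; unless something else is named they are given in electronic energy, in the gas phase, at ωB97M-V/def2-TZVP//B3LYP-D3(BJ)/def2-SVP. Between reactant and product the computed path has a reaction energy of 15.9 kcal/mol in electronic energy between the minima at the two ends of the path at ωB97M-V/def2-TZVP//B3LYP-D3(BJ)/def2-SVP in the gas phase. How high is the pass? On the optimisation level itself you get a 56.8 kcal/mol barrier in electronic energy above the minimum at the reactant end of the path at B3LYP-D3(BJ)/def2-SVP in the gas phase. A second functional yields a 59.2 kcal/mol barrier in electronic energy above the minimum at the reactant end of the path at M06-2X/def2-TZVP//B3LYP-D3(BJ)/def2-SVP in the gas phase. The reference value is a 58.0 kcal/mol barrier in electronic energy above the minimum at the reactant end of the path at ωB97M-V/def2-TZVP//B3LYP-D3(BJ)/def2-SVP in the gas phase. For the height of the pass, the blind forecast of 50.0 kcal/mol for the barrier in electronic energy above the minimum at the reactant end of the path at ωB97M-V/def2-TZVP//B3LYP-D3(BJ)/def2-SVP in the gas phase lies 8.0 kcal/mol under the calculated value.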